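Student: When these two molecules join into a ring, which atoms bond, and what does the path between them look like?

Tutor: Let us start with what the drawings show. The one partner is `C=C[C:1]#[N+:5][O-:6]`. Its carbon C1 carries a vinyl group and is triply bonded to N5, which bears a formal positive charge; N5 in turn is bonded to O6, which bears the formal negative charge. The other partner is `C[C:4](C)=[CH:7]C=O`. Here C4 carries two methyl groups and is doubly bonded to C7, and C7 carries one hydrogen and the aldehyde group. The product is `C=C[C:1]1=[N:5][O:6][C@@H:7](C=O)[C:4]1(C)C`, a ring of five atoms made of C1, N5, O6, C7 and C4.

Compare the drawings and the bookkeeping is plain. Two bonds form: C1-C4 forms, and O6-C7 forms. Inside the partners, C1-N5 goes from a triple bond as drawn to a double bond, and C4-C7 drops to a single bond. The vinyl group, the two methyl groups and the aldehyde group are carried along unchanged. At the transition state the reacting atoms form a ring of five atoms, with the aldehyde's carbonyl group turned s-cis to the reacting C4-C7 double bond.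

That leaves several things open. How high is the barrier? Where along the path does the transition state lie? Do the two new bonds close together, or one after the other?

To follow the path we need conventions. For the energies, the level is B3LYP-D3(BJ)/def2-SVP in the gas phase and the energies are given in electronic energy, unless something else is named; a barrier is counted from the complex of the two partners. For the bonding, charges are IAO charges and bond orders are Wiberg bond orders in the IAO basis.

Now look at the reactant end of the path and ask how distant C1 is from C4, and O6 from C7. In the calculation, 2% into the stretch of the path in which the bonds change, the electronic energy at B3LYP-D3(BJ)/def2-SVP in the gas phase stands at 13.8 kcal/mol above the complex of the two partners; C1-C4 is 2.53 Å long (bond order 0.07), O6-C7 is 2.60 Å long (0.04).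

Next comes the top of the profile. The computed path has a 20.9 kcal/mol barrier in electronic energy above the complex of the two partners at B3LYP-D3(BJ)/def2-SVP in the gas phase. A single-point energy on the same geometry yields a 23.8 kcal/mol barrier in electronic energy above the complex of the two partners at ωB97M-V/def2-TZVP//B3LYP-D3(BJ)/def2-SVP in the gas phase. As for its place, the transition state lies at 33% of the stretch of the path in which the bonds change.

Which of the two new bonds is the one that moves on? As for the sequence, along the path C1-C4 changes before O6-C7. The midpoints of the two changes put figures on this: C1-C4 reaches half of its change at 41% of the stretch of the path in which the bonds change, and O6-C7 reaches half of its change at 60% of that stretch.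

Finally, go to the product end and look at the same two distances, now inside the closed ring, and at the energy there. The optimised path ends like this: 100% into the stretch of the path in which the bonds change, the electronic energy at B3LYP-D3(BJ)/def2-SVP in the gas phase stands at 15.8 kcal/mol below the complex of the two partners; C1-C4 is 1.55 Å long (bond order 0.94), O6-C7 is 1.57 Å long (0.85).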